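The reactant `C[C:6](=[CH2:3])[N-:7][N+:8]#[C:2]C(F)F` carries a difluoromethyl group on C2, the carbon at one end of its chain, and C3 is the methylene end of the carbon-carbon double bond at the other end, with a methyl group on C6 next to C3. The product is `C[C:6]1=[N:7][N:8]=[C:2](C(F)F)[CH2:3]1`. As drawn, from left to right, this step is a 1,5-electrocyclisation of an N-vinyl nitrile imine. The reactant is an open chain with two formal charges, negative on N7 and positive on N8. Three atoms stand between C2 and C3 in that chain: N8, N7 and C6. The product is a neutral five-membered ring with two adjacent nitrogen atoms. The new bond is C2-C3, which closes the ring. No connection between two atoms is lost; what the drawing changes elsewhere is bond multiplicity. C6-C3 drops to a single bond. N7-C6 rises to a double bond. C2-N8, a triple bond in the reactant, is a double bond in the product. Neither formal charge remains on the product side. The class is one in which one molecule becomes another; a reaction energy here is the product side's energy less the reactant side's, taken between the reactant and the product, each at its lowest located minimum; energies, geometries and harmonic frequencies alike come from B3LYP-D3(BJ)/def2-SVP, gas phase; free energies are for ideal gases at 298.15 K, each species at 1 atm. For this step the calculation gives a reaction energy of -43.5 kcal/mol in electronic energy and of -41.3 kcal/mol in free energy: its correction is +2.2 kcal/mol. The entropy term alone comes to +1.7 kcal/mol: as many molecules leave as entered, and what changes is mostly vibration; beside the entropy term stands +0.5 kcal/mol of zero-point energy and thermal enthalpy. Whatever the class, over 14,077 computed steps in which one molecule becomes another, the largest with 26 non-hydrogen atoms, around a median of 0.0 kcal/mol, four in five of the corrections lie from -1.7 kcal/mol to +2.8 kcal/mol; so a step of no known class is estimated by its electronic reaction energy unchanged, with 2.8 kcal/mol as the margin. Counting this class alone, 133 steps give a median correction of +3.5 kcal/mol, four in five between +2.4 kcal/mol and +4.0 kcal/mol; this step's own correction lies under that range. On a further step of the class the estimate of the reaction energy in free energy is its electronic reaction energy plus 3.5 kcal/mol, give or take 1.1 kcal/mol (how far that range reaches from its median); neither margin says how accurate a reaction energy is at this level: each measures the spread of the correction. On this step the coarser rule adds nothing: -43.5 kcal/mol against -41.3 kcal/mol computed, 2.2 kcal/mol apart, inside the coarser rule's margin of 2.8 kcal/mol. By the class's rule the estimate is -43.5 kcal/mol plus 3.5 kcal/mol, or -40.0 kcal/mol: a gap of 1.3 kcal/mol to the computed -41.3 kcal/mol, outside that rule's margin of 1.1 kcal/mol; here the class's rule comes nearer. On the same geometries the more reliable ωB97M-V/def2-TZVP gives this step an electronic reaction energy of -55.6 kcal/mol.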